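`CC[CH:1]=[N+:2]=[N-:5].CN(C)[CH:7]=[CH2:9]`

Bonds to be made: C1-C9 forms and N5-C7 forms. Those are the only two new bonds, and nothing is broken outright. The partners are `CC[CH:1]=[N+:2]=[N-:5]`, where C1 carries the ethyl group and N5 is the terminal nitrogen with the formal negative charge, and `CN(C)[CH:7]=[CH2:9]`, where C7 bears the dimethylamino group and C9 is the methylene end. So the carbon end of the diazo compound meets the methylene end of the alkene, and the terminal nitrogen meets the carbon that holds the amino group.

Reading the drawn structures further: C1-N2 drops to a single bond, and C9-C7 drops to a single bond. The product is `CC[C@H:1]1[N:2]=[N:5][C@H:7](N(C)C)[CH2:9]1`, a ring of five atoms as drawn, with the ethyl group on C1 and the dimethylamino group on C7. At the saddle point the reacting atoms form a ring of five atoms: C1, N2, N5, C7 and C9.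

Convention for my notes: the level is B3LYP-D3(BJ)/def2-SVP in the gas phase and the energies are given in electronic energy, unless something else is named; a barrier is counted from the separated molecules. The saddle point and the minima on both sides were optimised there; every other level is a single point on those structures.

Open questions. What does the move to each of the other three levels do to the barrier? How high is the barrier at each level? What is the reaction energy at each?

Shifts, taking the levels by name. To begin, in electronic energy in the gas phase, the change from B3LYP-D3(BJ)/def2-SVP to M06-2X/def2-TZVP//B3LYP-D3(BJ)/def2-SVP raises the barrier, counted from the separated molecules, by 6.2 kcal/mol. Next, in electronic energy in the gas phase, the change from B3LYP-D3(BJ)/def2-SVP to PBE0-D3(BJ)/def2-TZVP//B3LYP-D3(BJ)/def2-SVP raises the barrier, counted from the separated molecules, by 1.8 kcal/mol. Then, in electronic energy in the gas phase, the change from B3LYP-D3(BJ)/def2-SVP to ωB97X-D/def2-TZVP//B3LYP-D3(BJ)/def2-SVP raises the barrier, counted from the separated molecules, by 5.9 kcal/mol.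

Now the barriers themselves, same order. At the geometry's own level the calculation finds a barrier of 13.1 kcal/mol in electronic energy above the separated molecules at B3LYP-D3(BJ)/def2-SVP in the gas phase. The single points then give a barrier of 19.2 kcal/mol in electronic energy above the separated molecules at M06-2X/def2-TZVP//B3LYP-D3(BJ)/def2-SVP in the gas phase. After that comes a barrier of 14.8 kcal/mol in electronic energy above the separated molecules at PBE0-D3(BJ)/def2-TZVP//B3LYP-D3(BJ)/def2-SVP in the gas phase. The remaining entry is a barrier of 19.0 kcal/mol in electronic energy above the separated molecules at ωB97X-D/def2-TZVP//B3LYP-D3(BJ)/def2-SVP in the gas phase.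

Reaction energies, again same order. The optimised structures yield a reaction energy of -31.2 kcal/mol in electronic energy between the separate, relaxed molecules of the two sides at B3LYP-D3(BJ)/def2-SVP in the gas phase. For the next level I note a reaction energy of -34.1 kcal/mol in electronic energy between the separate, relaxed molecules of the two sides at M06-2X/def2-TZVP//B3LYP-D3(BJ)/def2-SVP in the gas phase. Then there is a reaction energy of -36.5 kcal/mol in electronic energy between the separate, relaxed molecules of the two sides at PBE0-D3(BJ)/def2-TZVP//B3LYP-D3(BJ)/def2-SVP in the gas phase. To close the set, the computed value is a reaction energy of -34.9 kcal/mol in electronic energy between the separate, relaxed molecules of the two sides at ωB97X-D/def2-TZVP//B3LYP-D3(BJ)/def2-SVP in the gas phase.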